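In `[N-:2]=[N+:3]=[O:5].CC(=O)C1=CC(=O)[CH:6]=[CH:1]C1=O>>CC(=O)C1=CC(=O)[C@H:6]2[N:2]=[N:3][O:5][C@H:1]2C1=O` the alkene carbons of the quinone, C1 and C6, each carry one hydrogen, and each is bonded to a ring carbonyl carbon. Beyond the carbonyl on C1 lies the ring carbon that bears the acetyl group; beyond the carbonyl on C6 lies a ring carbon with a hydrogen on it. In the other molecule, N2 is the end nitrogen with a formal negative charge, N3 the central nitrogen with a formal positive charge, and O5 the oxygen at the other end. As drawn, from left to right, this step is a 1,3-dipolar cycloaddition of nitrous oxide to an alkene. The oxygen end goes to the acetyl side of the alkene: O5-C1 forms. The nitrogen end goes to the other alkene carbon: N2-C6 forms. C1-C6 drops to a single bond, and O5-N3 drops to a single bond. The product carries no formal charges, and a new ring of C1, C6, N2, N3 and O5 is fused onto the quinone ring; C1 now bears oxygen and its hydrogen, C6 nitrogen and its hydrogen. On geometries from B3LYP-D3(BJ)/def2-SVP throughout: electronic energies in the gas phase, with barriers from the separated molecules. At B3LYP-D3(BJ)/def2-SVP this step's barrier is 26.1 kcal/mol, at B3LYP-D3(BJ)/def2-TZVP 29.1 kcal/mol: a move by +3.0 kcal/mol. The moves of 284 steps computed alike in its class have the median +3.4 kcal/mol; eight of ten of those steps lie between +3.0 kcal/mol and +4.0 kcal/mol: this step lies at the lower edge of that span. What carries over to a next step computed alike is the barrier at B3LYP-D3(BJ)/def2-SVP plus the class's median, with an allowance of 0.6 kcal/mol, as an estimate of the barrier at B3LYP-D3(BJ)/def2-TZVP: eight of ten or more of the counted steps lay inside. With nothing added this step's barriers at B3LYP-D3(BJ)/def2-SVP and at B3LYP-D3(BJ)/def2-TZVP lie 3.0 kcal/mol apart; the sum comes to 29.5 kcal/mol with the median, 0.4 kcal/mol away: within the allowance. This step belongs to the 284 steps counted.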